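`C[n:9]1[n:8][n:6][c:7](CC2OCCO2)[n:1]1`

Look at the ring before anything else, and at what hangs on it. You have a five-membered ring made of four nitrogens and one carbon. A methyl group sits on N9. C7, the only ring carbon, carries a methylene group, and that methylene group leads on to a dioxolane ring. N1 stands between N9 and C7. N8 and N6 stand side by side on the other arc of the ring, with no substituent on either of them: N8 is bonded to N9 and N6, and N6 is bonded to N8 and C7.

Here is the step as drawn, with the reacting atoms labelled: `C[n:9]1[n:8][n:6][c:7](CC2OCCO2)[n:1]1>>C[N-:9][N+:1]#[C:7]CC1OCCO1.[N:8]#[N:6]`. As drawn, from left to right, this step is a loss of dinitrogen from a 2,5-disubstituted tetrazole to a nitrile imine.

Now compare the two sides atom by atom. What has left the ring? Two ring bonds break, C7-N6 and N9-N8. These are the two bonds that tie the pair N8 and N6 to the rest of the ring, and that pair stands on the right as a separate molecule with a triple bond drawn between its atoms. What remains is an open chain: the methyl group on N9, then N1, then C7 with its methylene group. You can read the formal charges off that chain as well, a negative one on N9 and a positive one on N1, and the link between N1 and C7 is drawn as a triple bond. The dioxolane ring and the methyl group stand unchanged on both sides.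

What would somebody make of this with the structures alone in hand? The forecaster reasoned that the ring would give up its delocalisation energy on opening. It expected the open chain to be a high-energy dipole, with the stability of dinitrogen as the only compensation. From this it concluded that the step should cost energy and that the transition state should be late. The forecaster thought that fragmentations of this kind would need strong heating, and it inferred the height of the barrier from that. On the sequence, the forecaster judged N9-N8 to be the weaker of the two breaking bonds. It expected N9-N8 to lengthen first, with C7-N6 lagging because C7 would also have to develop its triple bond to N1. It pictured both bonds breaking in a single passage over one transition state, with no intermediate on the way.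

Now turn to the calculation. You need a yardstick for the energies: barriers are counted from the minimum at the reactant end of the path; unless something else is named they are given in electronic energy, in the gas phase, at B3LYP-D3(BJ)/def2-SVP. You need one more convention for the bonds: by bond order is meant the Wiberg bond order in the IAO basis, by charge the IAO charge.

With those two in hand you can walk the path from the reactant end. Keep your eye on the two ring bonds that must break, and read a length and a bond order for each at every stop. Where do C7-N6 and N9-N8 stand on the way up? At 25% of the stretch of the path in which the bonds change the electronic energy at B3LYP-D3(BJ)/def2-SVP in the gas phase is 29.4 kcal/mol above the minimum at the reactant end of the path, with C7-N6 at 1.40 Å (bond order 1.16), N9-N8 at 1.82 Å (0.75). Concerning the sequence of the two ring bonds, the blind forecast that N9-N8 would change before C7-N6 along the path has the numbers leaning in its favour: they put N9-N8 ahead, though not by enough on every measure for a firm call.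

Next, go to the top of the energy profile. Where on the path does that top lie? The transition state lies at 57% of the stretch of the path in which the bonds change. What do the two ring bonds look like at that spot? At 57% of the stretch of the path in which the bonds change the electronic energy at B3LYP-D3(BJ)/def2-SVP in the gas phase is 42.7 kcal/mol above the minimum at the reactant end of the path, with C7-N6 at 1.79 Å (bond order 0.54), N9-N8 at 2.17 Å (0.33). The point at 57% of that stretch is not the path's end: its energy stands 21.1 kcal/mol above the minimum at the product end of the path. Next comes a reaction energy in electronic energy between the minima at the two ends of the path at B3LYP-D3(BJ)/def2-SVP in the gas phase that comes to 21.6 kcal/mol.

How high is the pass for the step as a whole? The calculation gives a barrier of 42.7 kcal/mol in electronic energy above the minimum at the reactant end of the path at B3LYP-D3(BJ)/def2-SVP in the gas phase. Beside it stands a barrier of 49.7 kcal/mol in electronic energy above the minimum at the reactant end of the path at ωB97M-V/def2-TZVP//B3LYP-D3(BJ)/def2-SVP in the gas phase. As for the height, the blind forecast of 41.0 kcal/mol for the barrier in electronic energy above the minimum at the reactant end of the path at B3LYP-D3(BJ)/def2-SVP in the gas phase was 1.7 kcal/mol too low, which counts as a hit. The place of the saddle point on the path comes next: the blind forecast that the transition state would be late holds: judged by how far the bond changes have come, the transition state is late. And the shape of the path? The forecast that the path would run in one stage holds: along the path the bonds change in one stage.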